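In `COC(=O)[N-:9]/[N+:7](C)=[N:6]/C.N#C[C:3](C#N)=[CH2:1]>>COC(=O)[N:9]1[N:7](C)[N:6](C)[C:3](C#N)(C#N)[CH2:1]1` an ester group sits on N9, a methyl group on N6, two cyano groups on C3 and two hydrogens on C1. The step drawn here, read from left to right, is a 1,3-dipolar cycloaddition of an azimine to an alkene.

The azimine `C/[N:6]=[N+:7](\C)[N-:9]C(=O)OC` is an open chain of three nitrogens, running N9, N7, N6, and the central N7 bears a methyl group of its own. As drawn, N9 carries a formal negative charge and N7 a formal positive charge, and N7 is double-bonded to N6. The alkene `[CH2:1]=[C:3](C#N)C#N` is the second molecule on the left, with its double bond between C3 and C1.

The right side holds one molecule, `COC(=O)[N:9]1[CH2:1][C:3](C#N)(C#N)[N:6](C)[N:7]1C`, with no formal charges. Its five-membered ring is made of the three nitrogens of the chain and the two carbons of the alkene. Two bonds form. The new bond N6-C3 joins the methyl-bearing end of the chain to the carbon with the two cyano groups. The new bond N9-C1 joins the ester-bearing end of the chain to the methylene carbon. N6-N7 drops to a single bond, and C3-C1 drops to a single bond. On the product side, N6 has three single bonds, to N7, to C3 and to its methyl group. C3 is bonded to four heavy atoms, with N6 and C1 among them. N9 has three single bonds, to N7, to C1 and to the carbonyl carbon of the ester.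

For both reaction energies the reactant side's energy is taken off the product side's: a difference between the separate, relaxed molecules of the two sides; the class is one in which two molecules become one; geometries, harmonic frequencies and energies are all computed at B3LYP-D3(BJ)/def2-SVP in the gas phase. For this step the calculation gives a reaction energy of -38.4 kcal/mol in electronic energy and of -34.8 kcal/mol with zero-point energy: its correction is +3.6 kcal/mol. Zero-point energy is what vibrations hold even at absolute zero; two molecules end as one, so free motion has turned into further vibrations, and the product side holds more zero-point energy. Over 22,029 computed steps of every class in which two molecules become one (up to 28 non-hydrogen atoms), the middle one of the corrections is +4.5 kcal/mol; four in five stay between +3.4 kcal/mol and +5.6 kcal/mol; where no class is known, add 4.5 kcal/mol to the electronic reaction energy and keep a margin of 1.1 kcal/mol. That margin comes from the classes counted, most of them cycloadditions, and holds less often outside them. +4.6 kcal/mol is the median correction of 232 counted steps of this one class; four in five of them lie from +4.2 kcal/mol to +5.1 kcal/mol; this step lies under that range. The reaction energy with zero-point energy of a further step of this class is estimated by its electronic reaction energy plus 4.6 kcal/mol, the margin being 0.5 kcal/mol (how far that range reaches from its median); neither margin says how accurate a reaction energy is at this level: each measures the spread of the correction. The coarser rule, worked on this step, gives -33.9 kcal/mol where the calculation has -34.8 kcal/mol: 0.9 kcal/mol apart, inside the coarser rule's margin of 1.1 kcal/mol. By the class's rule the estimate is -38.4 kcal/mol plus 4.6 kcal/mol, or -33.8 kcal/mol: a gap of 1.0 kcal/mol to the computed -34.8 kcal/mol, outside that rule's margin of 0.5 kcal/mol; here the coarser rule comes nearer.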